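`C[C:1](=[O:5])/[C:6](N)=[C:8](/C)O`

The bonds to be made and the bonds to become single all lie among the labelled atoms C1, O5, C6 and C8 of `C[C:1](=[O:5])/[C:6](N)=[C:8](/C)O>>C[C:1]12[O:5][C:6]1(N)[C:8]2(C)O`. Sorted by what happens to the bonds, this step stands with steps that start from one molecule, from a public data set, recomputed alike, in which likewise a carbon-carbon bond forms, a carbon-oxygen bond forms, a carbon-carbon double bond becomes a single bond and a carbon-oxygen double bond becomes a single bond. The class takes in which changing bonds share an atom and leaves out all else in a structure; in size the members go up to 9 non-hydrogen atoms. The reactant is an open chain of five carbon atoms that holds a ketone beside a double bond, and that double bond is at once an enol and an enamine. C1 is the carbonyl carbon: it bears a methyl group, is double-bonded to O5 and is joined by a single bond to C6. C6 bears an amino group and is double-bonded to C8, which bears a methyl group and a hydroxyl group. Two bonds form in this step: the new bond C8-C1 links two carbons of the chain, and the new bond C6-O5 links the carbonyl oxygen to C6. C6-C8 drops to a single bond, and C1-O5 drops to a single bond. At the saddle point the reacting atoms form a ring of four atoms. The product is bicyclic, with two three-membered rings that share the C1-C6 bond: a carbon ring of C1, C6 and C8, and an oxygen ring of C1, O5 and C6. Barriers from the minimum at the reactant end of the path, in electronic energy, in the gas phase, on geometries optimised at B3LYP-D3(BJ)/def2-SVP. From B3LYP-D3(BJ)/def2-SVP to ωB97M-V/def2-TZVP this step's barrier goes from 81.2 kcal/mol to 79.0 kcal/mol: by -2.2 kcal/mol. Of its class 118 steps are computed alike: for them that move has a median of -2.7 kcal/mol, and eight of ten lie between -4.7 kcal/mol and -1.2 kcal/mol: this step lies inside that span. With the median of the class added, the barrier at B3LYP-D3(BJ)/def2-SVP met the one at ωB97M-V/def2-TZVP within 2.0 kcal/mol in eight of ten or more of the counted steps; the same sum and allowance serve for a next step computed alike. If nothing is added, this step's barrier at B3LYP-D3(BJ)/def2-SVP is 2.2 kcal/mol off the one at ωB97M-V/def2-TZVP; the class's median added gives a sum of 78.5 kcal/mol, 0.5 kcal/mol away: within the allowance. This step belongs to the 118 steps counted.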